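A: How high a barrier stands in front of this radical? The step as drawn: `c1(sc(-c2c(cc(cc2)F)F)n[c:3]1)N(C(=O)CCCN1CCCCCC1)C[CH:5]=[CH2:9]>>[c:3]12nc(-c3c(cc(cc3)F)F)sc1N(C[CH:5][CH2:9]2)C(=O)CCCN1CCCCCC1`.

B: What has to change?

A: In the reactant, C3 carries the unpaired electron, on the ring that holds sulfur and nitrogen. C3 sits between that ring nitrogen and the ring carbon bearing the amide nitrogen. The allyl group stands on the amide nitrogen, with C5 and C9 as its alkene carbons and C9 as the terminal methylene. C9-C3 forms, and C9-C5 drops to a single bond. In the product, the unpaired electron sits on C5.

B: What does the new ring contain?

A: Counting round the product, it has six members: two from the sulfur ring, the amide nitrogen, and three carbons of the allyl group. The drawing shows a closure of a six-membered ring by an aryl radical onto an allyl group.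

B: At the transition state, how far apart are C9 and C3, and how much has the alkene bond stretched?

A: The calculation yields C9-C3 measuring 2.28 Å in the transition structure, alongside C9-C5 measuring 1.35 Å in the transition structure.

B: And the structures on either side?

A: The alkene carbons show C9-C5 of length 1.32 Å at the reactant end. The new ring shows C9-C5 measuring 1.49 Å at the end of the path and C9-C3 measuring 1.50 Å at the path's end.

B: So how high is it?

A: Energies first: gas-phase free energy (low modes treated after Grimme, 298 K, 1 atm) is meant, measured from the reactant-side minimum. OrbMol v2 (a neural network potential) yielded energies and geometries. This closure has a barrier of 7.7 kcal/mol. The barrier rests on a single starting conformer.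

B: And where does the step finish?

A: It comes out with a -37.2 kcal/mol reaction energy from one end of the path to the other. The potential imitates ωB97M-V in def2-TZVPD.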